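`COc1cccc([C:5]2=[CH:6][C@H:8]([SiH3:1])[CH:3]=[CH:2]2)c1`

A silyl group sits on C8, and C8 also carries one hydrogen. The two ring carbons next to it are C6 and C3, each with one hydrogen and each drawn as one end of a double bond. An aryl group stands on C5: a benzene ring with a methoxy group meta to the point of attachment. C5 is bonded to C6 and to C2, and C2 carries one hydrogen. The step as drawn is `COc1cccc([C:5]2=[CH:6][C@H:8]([SiH3:1])[CH:3]=[CH:2]2)c1>>COc1cccc([C:5]2=[CH:2][C@@H:3]([SiH3:1])[CH:8]=[CH:6]2)c1`. As drawn, from left to right, this step is a [1,5]-sigmatropic shift of a silyl group around a cyclopentadiene ring.

Start with the reactant. Going round its cyclopentadiene ring one meets C5, C6, C8, C3 and C2, and C2 closes the ring back to C5. The double bonds are drawn as C5-C6 and C3-C2, and C8 is the one saturated carbon of the ring. Its silyl group is one atom away from the aryl-bearing carbon, with C6 standing between them.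

Now follow the silicon. C8 and C3 are neighbours in the ring, and the silyl group moves from one to the other. The new bond Si1-C3 forms, and Si1-C8 breaks. One bond to silicon is made and one is lost, and the hydrogens stay on their carbons. C3 thus becomes the saturated carbon of the ring, bearing the silyl group and its hydrogen, while C8 is left with its hydrogen alone.

The double bonds of the ring shift to suit. C8-C6 rises to a double bond, and C2-C5 rises to a double bond. C3-C2 drops to a single bond, and C5-C6 drops to a single bond. The aryl group stays on C5 throughout, and its methoxy group is untouched.

Read the product atom by atom. C5 bears the aryl group and is doubly bonded to C2, and C2 is bonded to the silyl-bearing C3. That is the same sequence of groups as in the reactant, with C2 and C3 now in the places of C6 and C8. The two drawings differ in the handedness at the silyl-bearing carbon, so the product is the mirror image of the reactant.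

A bond's progress is the share made of its change in Wiberg bond order from end to end of the path; the energies, electronic, in the gas phase, at B3LYP-D3(BJ)/def2-SVP, count from the minimum at the reactant end of the path. 14.4 kcal/mol up to the saddle point, 0.0 kcal/mol from end to end of the path. At the saddle point Si1-C3 measures 2.16 Å (bond order 0.43) and Si1-C8 measures 2.16 Å (bond order 0.43). On the mean the two forming and breaking bonds have come 50% of their way at the saddle point; the 152 steps of its class computed alike show a median of 51%, eight of ten between 49% and 54%: this step lies at the lower edge of that span, within a point of its end. Of these steps the half with a reaction energy of +1.4 kcal/mol or under has its saddle points at a median of 50%, the other half at 52%: in this class the bonds have come less far at the saddle points of the steps with the lower reaction energies; this step is of the half with the lower reaction energies. Three classes, computed alike and ordered by their median reaction energies, each with that median and, behind it, the median of how far the bonds have come at its saddle points: an epoxidation of an alkene by a peracid (the Prilezhaev reaction), 120 steps: -52.6 kcal/mol, 28%; a [2+2] cycloaddition of two ketenes to a cyclobutane-1,3-dione, 68 steps: -27.8 kcal/mol, 39%; this step's class, 152 steps: +1.4 kcal/mol, 51%. In this step's class the bonds have come within 3 points of the class's median in eight of ten or more of the steps: so much to allow for on a next step of the class; less far the lower that next step's reaction energy.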